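The forecaster thought of an acyl transfer inside one molecule on seeing `N[C:4](=O)[O:5]/[C:7](O)=[NH+:9]\[CH2-:2]`. I go through its reasoning one step at a time.

The structure comes before anything else. C2 is a methylene carbon drawn with a negative charge. It is bonded to N9, which is drawn with a positive charge. N9 is doubly bonded to C7. C7 carries a hydroxyl group and O5. O5 is bonded to C4, a carbonyl carbon that also carries an amino group. The product is `N[C:4](=O)[CH2:2][NH:9][C:7](O)=[O:5]`. So two bonds are at stake. C2-C4 forms. C4-O5 breaks. The reacting atoms C2, N9, C7, O5 and C4 make a ring of five.

Now the forecast. The forecaster reasoned that the carbanion at C2 should be a strong nucleophile with no solvent around it. It reasoned that the amino group would make C4 a somewhat weaker target, but that C4 should still be easy to attack. The forecaster pictured the charge arriving on O5 being taken up by the positive nitrogen through C7. It expected the attack, the departure of O5 and the loss of the formal charges to work as one. The forecaster concluded that going from separated charges to neutral groups should release a great deal of energy. From that, it expected an early transition state, with the new bond still long and the old bond only slightly stretched. The forecaster judged that the ring of five would cost little. It thought that the cost would lie in bringing C2 to the carbonyl carbon and in lost conjugation at C4. A low barrier was what it expected.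

I commit to that picture and turn to the calculation. Geometry comes before energy. The saddle point shows C2-C4 at 2.61 Å and C4-O5 at 1.51 Å at the transition state. For reference, the calculation gives C4-O5 measuring 1.37 Å at the reactant end of the path and C2-C4 measuring 1.53 Å at the product end of the path. The structure has a single imaginary frequency of 353i cm-1. In that motion, of the stretching of the two forming and breaking bonds in the imaginary mode, C2-C4 makes up 84%.

How far have the bonds changed? A convention is needed here: the charges are IAO charges and the bond orders are of Wiberg's kind, in the IAO basis, at B3LYP-D3(BJ)/def2-SVP. The calculation gives a C2-C4 bond order of 0.16 at the transition state and a C4-O5 bond order of 0.73. In terms of progress, on average the two forming and breaking bonds stand at 21% of their change in bond order. The carbanion carbon has a charge of -0.40 e on C2 at the reactant end of the path and a charge of -0.55 e on C2 at the transition state. As for the shape of the path, the path has a single stage.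

Now the energies. The convention: energies are given in electronic energy at M06-2X/def2-TZVP//B3LYP-D3(BJ)/def2-SVP in the gas phase, unless something else is named, and a barrier is counted from the minimum at the reactant end of the path. The calculation gives a barrier of 10.7 kcal/mol in electronic energy above the minimum at the reactant end of the path at M06-2X/def2-TZVP//B3LYP-D3(BJ)/def2-SVP in the gas phase. Across the whole step it gives a reaction energy of -73.1 kcal/mol in electronic energy between the minima at the two ends of the path at M06-2X/def2-TZVP//B3LYP-D3(BJ)/def2-SVP in the gas phase.

Now the verdicts, guess by guess. On the position of the saddle point: the blind forecast that the transition state would be early holds: this is an early transition state. On the height: the blind forecast of 12.0 kcal/mol for the barrier in electronic energy above the minimum at the reactant end of the path at M06-2X/def2-TZVP//B3LYP-D3(BJ)/def2-SVP in the gas phase came out 1.3 kcal/mol too high, which counts as a hit. On the breaking bond: the blind forecast of 1.55 Å for C4-O5 at the transition state came out 0.04 Å too long, which counts as a hit. On the forming bond: the forecast of 2.05 Å for C2-C4 came out 0.56 Å too short.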